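`C[CH:2]([CH3:1])[S@@+:8](C)[CH-:5]C1OCCO1`

Three bonds carry this step. H1-C5 has to form. H1-C1 has to break. C2-S8 has to break. Here is the step as drawn: `C[CH:2]([CH3:1])[S@@+:8](C)[CH-:5]C1OCCO1>>C[CH:2]=[CH2:1].C[S:8][CH2:5]C1OCCO1`.

I read the left side atom by atom. S8 carries the positive charge and holds three carbons: a methyl group, C2 and C5. C5 carries the negative charge and holds one hydrogen and a ring. That ring has five members, two of them oxygen atoms. C2 holds a methyl group, one hydrogen and C1. C1 is a methyl group as well, and H1 is one of its three hydrogens.

Now the right side. I find two separate molecules there. C1 and C2 stand in an alkene, so C1-C2 rises to a double bond. S8 is neutral in the other molecule and holds its methyl group and C5. C5 now holds the former H1, so H1 moves from C1 to C5. The ring with its two oxygen atoms is drawn alike on both sides. Both formal charges are gone.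

The step drawn here, read from left to right, is an alpha',beta elimination of a free sulfonium ylide over five centres, the ylide carbon taking the beta hydrogen, giving an alkene and a sulfide.

I have two things to settle: the place of the transition state and the order of the bonds. I fix the terms before I follow the path. The level is B3LYP-D3(BJ)/def2-SVP in the gas phase, the energies are given in electronic energy and a barrier is counted from the minimum at the reactant end of the path, unless something else is named. By bond order is meant the Wiberg bond order in the IAO basis, by charge the IAO charge.

I keep my eye on H1 between C1 and C5, and on the link between C2 and S8. Once 51% of the stretch of the path in which the bonds change lies behind, the electronic energy at B3LYP-D3(BJ)/def2-SVP in the gas phase has come to 13.3 kcal/mol above the minimum at the reactant end of the path; H1-C5 measures 1.79 Å (bond order 0.19), H1-C1 measures 1.17 Å (0.75), C2-S8 measures 2.34 Å (0.47).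

Where does the transition state lie? 57% of the stretch of the path in which the bonds change lies before the transition state. The calculation finds a 14.0 kcal/mol barrier in electronic energy above the minimum at the reactant end of the path at B3LYP-D3(BJ)/def2-SVP in the gas phase. Right beside it stands a 23.8 kcal/mol barrier in electronic energy above the minimum at the reactant end of the path at ωB97M-V/def2-TZVP//B3LYP-D3(BJ)/def2-SVP in the gas phase.

How far have the three bonds come at that point? At the transition state the three forming and breaking bonds stand, on average, at 38% of their change in bond order; under 40% counts as early and over 60% as late, so it is early; the per cent of the stretch measures something else, the place on the way.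

Which of the two bonds at H1 has come further there? H1-C1 and H1-C5 are about equally far along at the transition state.

And how do H1-C1 and C2-S8 compare at that point? At the transition state, H1-C1 is less advanced than C2-S8.

Do the two bonds at H1 change together or one after the other? Along the path H1-C1 and H1-C5 change together. The path has a single stage.

I turn to H1 and C5 once more, then to C1, then to C2 and S8. Once 100% of the stretch of the path in which the bonds change lies behind, the electronic energy at B3LYP-D3(BJ)/def2-SVP in the gas phase has come to 16.0 kcal/mol below the minimum at the reactant end of the path; H1-C5 measures 1.10 Å (bond order 0.90), H1-C1 measures 2.11 Å (0.03), C2-S8 measures 2.77 Å (0.06).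

From the point at 100% of that stretch the energy has 12.4 kcal/mol yet to fall to the minimum at the product end of the path. The step as a whole carries a -28.4 kcal/mol reaction energy in electronic energy between the minima at the two ends of the path at B3LYP-D3(BJ)/def2-SVP in the gas phase.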